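We start with the groups around the reacting atoms in `CC(=O)O/[C:9](=[CH:7]\CCC[CH:6]=[CH2:1])[CH:3]=[CH2:2]>>CC(=O)O[C:9]1=[CH:3][CH2:2][CH2:1][C@H:6]2CCC[C@H:7]21`. An acetoxy group sits on C9, and C9 carries C3 on one side and C7 on the other. C3 is double-bonded to C2, a methylene end. C7 is double-bonded to C9 and bears a chain of three methylene groups, and that chain runs to C6. C6 is double-bonded to C1, a second methylene end. The step drawn here, read from left to right, is an intramolecular Diels-Alder reaction. Two bonds form, C7-C6 and C2-C1. In the drawn structures C9-C3 rises to a double bond, while C7-C9, C3-C2 and C6-C1 each drop to a single bond. The acetoxy group stays on C9. The product as drawn holds a six-membered ring fused to a five-membered ring. The transition state we follow is cis.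

What would one expect from these structures? The forecaster reasoned that the bond closing the small tether ring would be the constrained one and that C7-C6 would run ahead of C2-C1. The forecaster thought the acetoxy group on C9 would give C7-C6 slight support. The forecaster pictured both new bonds forming in one continuous motion through a single transition state. The forecaster expected a central transition state. The forecaster reasoned that the unactivated terminal alkene should push the barrier up and that the tether should ease its cost.

Now we walk the path. Barriers are counted from the minimum at the reactant end of the path; unless something else is named they are given in electronic energy, in the gas phase, at B3LYP-D3(BJ)/def2-SVP. Charges are IAO charges and bond orders are Wiberg bond orders in the IAO basis.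

Where on the path does the transition state lie? The transition state lies at 43% of the stretch of the path in which the bonds change. We look at C7-C6 and C2-C1 there: at 43% of the stretch of the path in which the bonds change the electronic energy at B3LYP-D3(BJ)/def2-SVP in the gas phase is 19.5 kcal/mol above the minimum at the reactant end of the path, with C7-C6 at 2.35 Å (bond order 0.31), C2-C1 at 2.16 Å (0.41). The blind forecast that the transition state would be central does not hold: judged by how far the bond changes have come, the transition state is early.

How high is the climb to that saddle point? The climb comes out as a 19.5 kcal/mol barrier in electronic energy above the minimum at the reactant end of the path at B3LYP-D3(BJ)/def2-SVP in the gas phase. Beside it stands a 24.6 kcal/mol barrier in electronic energy above the minimum at the reactant end of the path at ωB97M-V/def2-TZVP//B3LYP-D3(BJ)/def2-SVP in the gas phase. On the height of the climb, the blind forecast of 26.0 kcal/mol for the barrier in electronic energy above the minimum at the reactant end of the path at B3LYP-D3(BJ)/def2-SVP in the gas phase came out 6.5 kcal/mol too high.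

Do C7-C6 and C2-C1 change together or one after the other? C7-C6 is half changed at 55% of the stretch of the path in which the bonds change, and C2-C1 is half changed at 49% of that stretch. The blind forecast that C7-C6 would change before C2-C1 along the path has the numbers leaning against it: they put C2-C1 ahead, though not by enough on every measure for a firm call. Regarding the shape of the path, the forecast that the path would run in one stage holds: the path runs in one stage.

Then we return to C7 and C6, and to C2 and C1: at 76% of the stretch of the path in which the bonds change the electronic energy at B3LYP-D3(BJ)/def2-SVP in the gas phase is 0.6 kcal/mol below the minimum at the reactant end of the path, with C7-C6 at 2.02 Å (bond order 0.74), C2-C1 at 1.77 Å (0.88). The point at 76% of that stretch is not the path's end: its energy stands 36.5 kcal/mol above the minimum at the product end of the path. The calculation gives a -37.1 kcal/mol reaction energy in electronic energy between the minima at the two ends of the path at B3LYP-D3(BJ)/def2-SVP in the gas phase.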